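Student: How do I think through this step, starting from the structures alone?

Tutor: Let us start with one question: what does the transition state of this step look like, and how high does it stand? Here is the reaction as drawn: `C[c:1]1o[c:7](C)[cH:3][cH:8]1.C[C:2](C1CC1)=[S:9]>>C[C@@:1]12O[C@@:7](C)([CH:3]=[CH:8]1)[S:9][C@@:2]2(C)C1CC1`.

As drawn, from left to right, this step is a hetero-Diels-Alder reaction of a diene with a thiocarbonyl compound.

Partner A is `C[c:1]1[cH:8][cH:3][c:7](C)o1`, which bears C1, C3, C7 and C8, and partner B is `C[C:2](=[S:9])C1CC1`, which bears C2 and S9. Look at the groups around the reacting atoms. C1 and C7 each carry a methyl group, and the ring oxygen stays bonded to both of them. C2 carries a methyl group and a cyclopropyl group, and it is doubly bonded to S9.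

Two bonds have to form, C1-C2 and C7-S9. As drawn, C2-S9 drops to a single bond, C1-C8 and C3-C7 drop to single bonds, and C8-C3 rises to a double bond. What are the distances when the reacting atoms form their ring of six atoms at the saddle point? In the optimised structure we find 2.10 Å for C1-C2 and 2.42 Å for C7-S9 at the transition state. For comparison, the path ends with a C1-C2 distance of 1.60 Å at the product end of the path and a C7-S9 distance of 1.92 Å.

How far has each new bond come? Charges are IAO charges and bond orders are Wiberg bond orders in the IAO basis, at B3LYP-D3(BJ)/def2-SVP. C1-C2 has made 52% of its change in bond order at the transition state, and C7-S9 has made 43% of its change in bond order. The bond order of C7-S9 at the transition state, 0.37, is smaller than that of C1-C2, 0.47. Where does that place the saddle point on the path? The two forming bonds have made 48% of their change in bond order on average at the transition state, and the transition state is central. The path runs in one stage.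

Which partner gives up electrons? Partner A has given up 0.24 e of charge at the transition state, and partner B has taken up 0.24 e of charge at the transition state.

Now for the height. Here the level is ωB97M-V/def2-TZVP//B3LYP-D3(BJ)/def2-SVP in the gas phase, energies are told in electronic energy and a barrier is measured from the separated molecules, save where something else is named. The step has a 14.2 kcal/mol barrier at ωB97M-V/def2-TZVP//B3LYP-D3(BJ)/def2-SVP in the gas phase, in electronic energy, above the separated molecules.

What does it cost to bend each partner into shape? The electronic distortion energy of partner A at B3LYP-D3(BJ)/def2-SVP in the gas phase, 21.9 kcal/mol, is larger than that of partner B, 16.5 kcal/mol. Once the attraction between the partners is included, the 21.9 kcal/mol of electronic energy to distort partner A, the 16.5 kcal/mol of electronic energy to distort partner B and the electronic interaction energy of -27.4 kcal/mol between them add up to the barrier of 11.0 kcal/mol in electronic energy above the separated molecules at B3LYP-D3(BJ)/def2-SVP in the gas phase.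

Where does the step end? The calculation closes the path with a -9.3 kcal/mol reaction energy at ωB97M-V/def2-TZVP//B3LYP-D3(BJ)/def2-SVP in the gas phase, in electronic energy, between the separate, relaxed molecules of the two sides.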